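`O=C(C(F)(F)F)[C:2]1=[CH:6][CH:7]=[CH:10][CH2:8][CH2:1]1.[CH:5]#[CH:11]`

Start with the drawing and trust nothing else. The left-hand molecule holds a six-membered carbon ring with two double bonds in it, and a carbonyl group bearing a trifluoromethyl group hangs from one ring carbon. That ring carbon is C2, which shares a double bond with C6; C7 and C10 share the other double bond. Next to C2 stands C1, a methylene carbon that carries H1. Next to C1 stands C8, the second methylene carbon, which carries H8 and is also joined to C10. The partner is ethyne, its two carbons C5 and C11 joined by a triple bond.

Drawn in full, with labels on the reacting atoms, the reaction is `O=C(C(F)(F)F)[C:2]1=[CH:6][CH:7]=[CH:10][CH2:8][CH2:1]1.[CH:5]#[CH:11]>>O=C(C(F)(F)F)[c:2]1[cH:6][cH:7][cH:10][cH:8][cH:1]1.[CH2:5]=[CH2:11]`. As drawn, from left to right, this step is a transfer of two hydrogens from a cyclohexadiene to an alkyne, drawn as one step.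

Set the two sides against each other. Two bonds form, H8-C5 and H1-C11, and two break, H8-C8 and C1-H1. The hydrogens that leave sit on the neighbouring carbons C8 and C1, and they land on the two carbons of the alkyne, the former H8 on C5 and the former H1 on C11. On the right the ring is a benzene ring with the same carbonyl group at C2, and C5-C11 is drawn double.

Any claim on energy needs its terms: what follows is electronic energy at B3LYP-D3(BJ)/def2-SVP in the gas phase, with each barrier counted from the complex of the two partners, wherever nothing else is named. By bond order is meant the Wiberg bond order in the IAO basis.

Take H8 and H1: where do they stand relative to C5 and C11? 4% of the way along the stretch of the path in which the bonds change, the electronic energy at B3LYP-D3(BJ)/def2-SVP in the gas phase lies 13.8 kcal/mol above the complex of the two partners; H8-C5 measures 1.90 Å (bond order 0.06), H1-C11 measures 1.91 Å (0.05), H8-C8 measures 1.11 Å (0.87), C1-H1 measures 1.10 Å (0.88).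

Where along that stretch does the transition state lie? The transition state lies at 48% of the stretch of the path in which the bonds change. How high is it? In the calculation that height is a barrier of 26.9 kcal/mol above the complex of the two partners, in electronic energy at B3LYP-D3(BJ)/def2-SVP in the gas phase. Beside it stands a barrier of 36.2 kcal/mol above the complex of the two partners, in electronic energy at ωB97M-V/def2-TZVP//B3LYP-D3(BJ)/def2-SVP in the gas phase.

How far have H8-C5, H1-C11, H8-C8 and C1-H1 moved there? The four forming and breaking bonds have made 34% of their change in bond order at the transition state, on average: by that measure (under 40% early, over 60% late) it is early; where it lies on the way, in per cent of the stretch, is another measure.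

Do the two new bonds at C5 and C11 grow as a pair, or does one wait for the other? Along the path H8-C5 and H1-C11 change together. And the two bonds being lost at C8 and C1? Along the path H8-C8 and C1-H1 change together. The path runs in one stage.

Look again at C8 and C1: how much of their bonds to H8 and H1 is left? 50% of the way along the stretch of the path in which the bonds change, the electronic energy at B3LYP-D3(BJ)/def2-SVP in the gas phase lies 26.7 kcal/mol above the complex of the two partners; H8-C5 measures 1.45 Å (bond order 0.38), H1-C11 measures 1.49 Å (0.34), H8-C8 measures 1.31 Å (0.53), C1-H1 measures 1.26 Å (0.58). The path goes on beyond the point at 50% of that stretch: the energy there is still 78.1 kcal/mol above the minimum at the product end of the path. The calculation gives a reaction energy of -51.4 kcal/mol between the minima at the two ends of the path, in electronic energy at B3LYP-D3(BJ)/def2-SVP in the gas phase.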